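What barrier does the step `COC(OC)[C@H:7]1[N:8]=[C:1](OC)[CH2:2]1>>COC(OC)/[CH:7]=[N:8]\[C:1](OC)=[CH2:2]` have, and how far does that number differ from one setting of the calculation to another?

On the left, a methoxy group sits on C1, and C1 carries the double bond to N8. C2, the neighbour of both C1 and C7, is a methylene carbon with two hydrogens and no substituent. C7 carries one hydrogen and a dimethoxymethyl group, and it is a stereocentre as drawn. The reactant is a four-membered ring of three carbons and one nitrogen, with one double bond in it. Going round it, C1 is joined to C2, C2 to C7, C7 to N8 and N8 to C1.

The right-hand structure has no ring. It is an open chain in which the methylene end C2 is double-bonded to C1, C1 is single-bonded to N8, and N8 is double-bonded to C7. C2 and C7 share no bond there, so the step opens the ring by breaking C2-C7. The three other ring bonds remain, each with a new drawn order. The methoxy group stays on C1 and the dimethoxymethyl group stays on C7. No hydrogen changes place, and neither side bears a formal charge. Both sides hold the same atoms, so this is one molecule rearranging, with no partner.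

Energies are electronic, at B3LYP-D3(BJ)/def2-SVP; the barrier is counted from the minimum at the reactant end of the path; each number in a solvent rests on single points at the gas-phase geometries and is set against the gas phase; 0.5 kcal/mol or less counts as about the same. The calculation gives the ring opening a barrier of 39.4 kcal/mol in the gas phase. With the conductor-like model, acetonitrile raises the barrier by 0.9 kcal/mol; toluene raises it by 0.5 kcal/mol: the second counts as about the same as in the gas phase. With SMD, acetonitrile raises the barrier by 1.6 kcal/mol; toluene raises it by 1.0 kcal/mol. The two continuum models part most for acetonitrile: SMD gives a barrier 0.7 kcal/mol higher than the conductor-like model. By charge is meant the IAO charge. The labelled atoms are the ring atoms of the reactant, with C1 the carbon bearing the methoxy group, C2 the methylene carbon, C7 the carbon bearing the dimethoxymethyl group and N8 the nitrogen: C2-C7 breaks, C2-C1 rises to a double bond, N8-C7 rises to a double bond and C1-N8 drops to a single bond. The labelled atoms bear about as much charge, whatever its sign, at the transition state as at the reactant end of the path. Of every 100 steps computed alike whose labelled atoms bear about as much charge, signs aside, at the transition state, acetonitrile in the conductor-like model lowers the barrier in 51, leaves it about the same in 33 and raises it in 16: this step is one of the 16 with the higher barrier; in SMD acetonitrile raises this step's barrier.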